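Question: what does the step `C=C([C:8](C)=[O:9])[CH:6](N)[OH:7]>>C=C([CH:8](C)[OH:9])[C:6](N)=[O:7]` change at its named atoms, and what margin belongs to its barrier? What changes in this step is this: a carbon-hydrogen bond forms, a hydrogen-oxygen bond forms, a carbon-hydrogen bond breaks, a hydrogen-oxygen bond breaks, a carbon-oxygen single bond becomes a double bond and a carbon-oxygen double bond becomes a single bond; the class of this step holds steps that start from one molecule, taken from two public data sets and computed anew, that share one pattern of such changes with it. Membership goes by the changing bonds and by which of them share an atom, not by what else the molecule bears; the largest member has 10 non-hydrogen atoms.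

C8-H6 and O9-H7 have to be made, and C6-H6 and O7-H7 have to be broken. C6-O7 rises to a double bond, and C8-O9 drops to a single bond. The reactant is one open-chain molecule built round a central alkene carbon, which carries a terminal methylene group through its double bond. That central carbon is also joined to C6 and to C8, and it is the only link between them: the two reacting carbons share no bond. C6 is a saturated carbon bearing an amino group, H6 and the hydroxyl oxygen O7, and O7 carries H7. C8 is a carbonyl carbon bearing a methyl group and the oxygen O9, which carries no hydrogen. At the saddle point C6, H6, C8, O9, H7 and O7 form a ring of six atoms. The product is new at both carbons: C6 is now an amide carbon, bearing the amino group and the doubly bonded O7, while C8 now bears the methyl group, the former H6 and a hydroxyl group made of O9 and the former H7.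

The two barriers are taken from the minimum at the reactant end of the path; one level serves throughout, B3LYP-D3(BJ)/def2-SVP in the gas phase, for geometries and harmonic frequencies too; in this class one molecule passes through the saddle point. Vibrations keep half a quantum each even at absolute zero: the zero-point energy; its change on the way to the saddle point goes into the barrier. This step's barrier goes from 51.7 kcal/mol in electronic energy to 46.8 kcal/mol with zero-point energy: by -4.9 kcal/mol. Four in five of 76 counted steps of the class show a correction from -5.1 kcal/mol to -3.3 kcal/mol, median -4.2 kcal/mol; this step's correction lies inside that range. Taking 4.2 kcal/mol off the electronic barrier of each of these steps gave the one with zero-point energy to within 0.9 kcal/mol in at least four cases in five: the margin to keep. 51.7 kcal/mol less 4.2 kcal/mol leaves 47.5 kcal/mol; computed: 46.8 kcal/mol; the gap, 0.7 kcal/mol, lies inside the margin.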